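`Br[C:5]([CH:1]=[CH2:6])=[CH2:3].C1COC([CH:9]=[O:8])O1`

The ring of atoms in which the bonds change is made of C3, C5, C1, C6, O8 and C9, six reacting atoms at the saddle point of this step: `Br[C:5]([CH:1]=[CH2:6])=[CH2:3].C1COC([CH:9]=[O:8])O1>>Br[C:5]1=[CH:1][CH2:6][O:8][C@@H:9](C2OCCO2)[CH2:3]1`. On the left stand `[CH2:6]=[CH:1][C:5](=[CH2:3])Br`, with bromine on C5, and `[O:8]=[CH:9]C1OCCO1`, whose carbon C9 is doubly bonded to O8 and carries a five-membered ring holding two oxygens. On the right, `Br[C:5]1=[CH:1][CH2:6][O:8][C@@H:9](C2OCCO2)[CH2:3]1` has a six-membered ring of its own, with bromine still on C5.

Reading the drawing: C3-C9 forms and C6-O8 forms, the two new bonds. C5-C1 rises to a double bond. C3-C5 drops to a single bond, C1-C6 drops to a single bond, and C9-O8 drops to a single bond. The step drawn here, read from left to right, is a hetero-Diels-Alder reaction of a diene with a heterodienophile.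

The saddle point and the minima on both sides were optimised at B3LYP-D3(BJ)/def2-SVP, and every other level in these notes is a single point on those same geometries.

Still open: how high is the barrier at the level of the geometry? What does the dispersion term do to it? What does a change of basis set do, and what does a change of functional do? And what is the reaction energy at each level?

Convention for these notes: energies are given in electronic energy at B3LYP-D3(BJ)/def2-SVP in the gas phase and a barrier is counted from the separated molecules, unless something else is named.

The shifts now, starting with the dispersion term: at B3LYP-D3(BJ)/def2-SVP, in electronic energy, the D3(BJ) dispersion term lowers the barrier, counted from the separated molecules, by 7.9 kcal/mol. Keep the dispersion term and change the basis set: from B3LYP-D3(BJ)/def2-SVP to B3LYP-D3(BJ)/def2-TZVP//B3LYP-D3(BJ)/def2-SVP the barrier, counted from the separated molecules, rises by 4.7 kcal/mol; both barriers are in electronic energy in the gas phase. On to the next level: from B3LYP-D3(BJ)/def2-SVP to PBE0-D3(BJ)/def2-TZVP//B3LYP-D3(BJ)/def2-SVP the barrier, counted from the separated molecules, rises by 1.7 kcal/mol; both barriers are in electronic energy in the gas phase. The last level on my list: from B3LYP-D3(BJ)/def2-SVP to ωB97X-D/def2-TZVP//B3LYP-D3(BJ)/def2-SVP the barrier, counted from the separated molecules, rises by 7.8 kcal/mol; both barriers are in electronic energy in the gas phase.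

As for the barrier itself, level after level on the same structures (the saddle point and the minima on both sides, from B3LYP-D3(BJ)/def2-SVP), the barrier in electronic energy above the separated molecules in the gas phase reads 12.3 kcal/mol at B3LYP-D3(BJ)/def2-SVP, 20.2 kcal/mol at B3LYP/def2-SVP, 17.0 kcal/mol at B3LYP-D3(BJ)/def2-TZVP, 14.0 kcal/mol at PBE0-D3(BJ)/def2-TZVP and 20.1 kcal/mol at ωB97X-D/def2-TZVP.

Now the two ends of the path, with the levels in the same order. For the step as a whole, the calculation has a reaction energy of -34.2 kcal/mol between the separate, relaxed molecules of the two sides, in electronic energy at B3LYP-D3(BJ)/def2-SVP in the gas phase. Next comes a reaction energy of -27.9 kcal/mol between the separate, relaxed molecules of the two sides, in electronic energy at B3LYP/def2-SVP//B3LYP-D3(BJ)/def2-SVP in the gas phase. The list goes on with a reaction energy of -26.2 kcal/mol between the separate, relaxed molecules of the two sides, in electronic energy at B3LYP-D3(BJ)/def2-TZVP//B3LYP-D3(BJ)/def2-SVP in the gas phase. After that stands a reaction energy of -36.6 kcal/mol between the separate, relaxed molecules of the two sides, in electronic energy at PBE0-D3(BJ)/def2-TZVP//B3LYP-D3(BJ)/def2-SVP in the gas phase. Closing the notes on this step is a reaction energy of -32.6 kcal/mol between the separate, relaxed molecules of the two sides, in electronic energy at ωB97X-D/def2-TZVP//B3LYP-D3(BJ)/def2-SVP in the gas phase.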